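Start at the reactant end of the path, where every bond stands as drawn: `C/[N+:3]([CH2-:5])=[CH:7]\C#N.C[N:2]=[CH2:1]>>C[N:3]1[CH2:5][CH2:1][N:2](C)[CH:7]1C#N`. As drawn, from left to right, this step is a 1,3-dipolar cycloaddition of an azomethine ylide to an imine.

Trust nothing yet; read the drawing atom by atom. In the azomethine ylide `C/[N+:3]([CH2-:5])=[CH:7]\C#N`, N3 carries the formal positive charge and a methyl group, and a double bond joins it to C7. C7 holds the cyano group and one hydrogen. The third atom of the ylide, C5, is a methylene end with the formal negative charge, tied to N3 by a single bond. So N3 stands in the middle, with C5 and C7 as the two ends. In the imine `C[N:2]=[CH2:1]`, a double bond joins N2, which bears the second methyl group, to C1, another methylene end.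

The labels pair the atoms: C5 with C1, and C7 with N2. C7-N2 forms, C5-C1 forms, and N2-C1 drops to a single bond. Check this against the drawing of the product `C[N:3]1[CH2:5][CH2:1][N:2](C)[CH:7]1C#N`: count round the ring from N3 through C5, C1, N2 and C7 and back, and there are five ring atoms, all joined by single bonds. N2 and N3 each carry three carbon neighbours, C7 keeps its cyano group, and the formal charges are gone. The path computed here passes through the exo transition state.

Before any number, the terms of the count need stating. Unless something else is named, an energy here is an electronic energy at B3LYP-D3(BJ)/def2-SVP in the gas phase and a barrier is counted from the complex of the two partners. The charges are IAO charges and the bond orders are of Wiberg's kind, in the IAO basis.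

Where does the transition state lie? 44% of the stretch of the path in which the bonds change lies before the transition state. And what do C7-N2 and C5-C1 show at that very place? The point at 44% of the stretch of the path in which the bonds change has an electronic energy at B3LYP-D3(BJ)/def2-SVP in the gas phase of 11.0 kcal/mol above the complex of the two partners, with 2.41 Å for C7-N2 (bond order 0.24), 2.15 Å for C5-C1 (0.40). How high is the barrier, and how high at a second level of theory? The calculation gives a barrier of 11.0 kcal/mol at B3LYP-D3(BJ)/def2-SVP in the gas phase, in electronic energy, above the complex of the two partners. Beside it stands a barrier of 11.4 kcal/mol at ωB97M-V/def2-TZVP//B3LYP-D3(BJ)/def2-SVP in the gas phase, in electronic energy, above the complex of the two partners. Is this transition state early or late? At the transition state the two forming bonds stand, on average, at 33% of their change in bond order; under 40% counts as early and over 60% as late, so it is early; the per cent of the stretch measures something else, the place on the way. Over the whole path, the path has a single stage.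

And on the product side of the saddle point, how long are C7-N2 and C5-C1? The point at 98% of the stretch of the path in which the bonds change has an electronic energy at B3LYP-D3(BJ)/def2-SVP in the gas phase of 24.7 kcal/mol below the complex of the two partners, with 1.69 Å for C7-N2 (bond order 0.85), 1.55 Å for C5-C1 (0.98). From the point at 98% of that stretch the energy has 11.2 kcal/mol yet to fall to the minimum at the product end of the path. The step has a reaction energy of -35.9 kcal/mol at B3LYP-D3(BJ)/def2-SVP in the gas phase, in electronic energy, between the minima at the two ends of the path. This step's reaction energy is better taken from ωB97M-V/def2-TZVP, which on the same geometries gives -46.3 kcal/mol.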